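`C[Si](C)(C)C[C:2](=O)[O:6]/[CH:5]=[CH:1]\[CH:3]=[N:8]\C>>C[Si](C)(C)C[C:2](=O)[N:8](C)/[CH:3]=[CH:1]\[CH:5]=[O:6]`

`C/[N:8]=[CH:3]/[CH:1]=[CH:5]\[O:6][C:2](=O)CC#N>>C[N:8](/[CH:3]=[CH:1]\[CH:5]=[O:6])[C:2](=O)CC#N`

Taken from left to right as drawn, each of the two reactions is a 1,5-shift of an acyl group from oxygen to nitrogen.

The (trimethylsilyl)methyl member and the cyanomethyl member are built on one open chain of five atoms, O6, C5, C1, C3 and N8, with a methyl group on N8 and the carbonyl carbon C2 attached at one end of the chain. On the left-hand side of each reaction, C2 is bonded to O6, and N8 is an imine nitrogen. On the right-hand side, C2 is bonded to N8, which is now an amide nitrogen, and C5 and O6 form an aldehyde group. The right-hand side has the new bond N8-C2, and the bond O6-C2 is lost. C5-O6 and C3-C1 each rise to a double bond, while N8-C3 and C1-C5 each drop to a single bond. The one group that is changed stands on C2, an atom whose bonds change: a (trimethylsilyl)methyl group in the one member, a cyanomethyl group in the other. It stands there on each side, its methylene carbon bonded directly to C2, and that methylene carbon carries the silicon atom or the cyano group.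

A difference of 1.0 kcal/mol or less is too close to call; above that, the lower reaction energy is the more negative or less positive one; in the solvent model no structure is relaxed again: reactants and products stand as optimised in the gas phase; right-hand side less left-hand side, taken between the reactant and the product, each at its lowest located minimum: that is either member's reaction energy; the reaction energies compared are electronic ones, from the single level B3LYP-D3(BJ)/def2-SVP.

The reaction energies in the gas phase are -6.1 kcal/mol (the (trimethylsilyl)methyl member) and -8.5 kcal/mol (the cyanomethyl member); the two differ by 2.4 kcal/mol, with the cyanomethyl member the lower.

In a conductor-like polarizable continuum model of acetonitrile the reaction energy of the (trimethylsilyl)methyl member is -9.7 kcal/mol and that of the cyanomethyl member -8.9 kcal/mol; the two differ by 0.8 kcal/mol: too close to call.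

The cyanomethyl member's reaction energy less the (trimethylsilyl)methyl member's equals the energy of an exchange on paper, in which the cyanomethyl member's reaction runs forwards and the (trimethylsilyl)methyl member's backwards.

The (trimethylsilyl)methyl member's reaction energy shifts by -3.6 kcal/mol between the gas phase and the conductor-like model of acetonitrile; the cyanomethyl member's shifts by -0.4 kcal/mol: the difference goes from -2.4 kcal/mol to +0.8 kcal/mol, a change of 3.2 kcal/mol.

For this class the count runs over 169 pairs, which draw on 148 reactions: this change of medium shifts a reaction energy by 2.0 kcal/mol and the difference within a pair by 1.1 kcal/mol, median sizes; in eight pairs out of ten the difference changes by at most 2.2 kcal/mol; for the 108 pairs that can be ranked in the gas phase, the ranking in the conductor-like model of acetonitrile is the same in 82, reversed in 2 and too close to call in 24; this pair is one of the pairs counted for the class.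

For one more pair from the class, the difference in the gas phase is kept as the estimate in the conductor-like model of acetonitrile, with 2.2 kcal/mol either way covering eight cases out of ten; the ranking is kept in 82 of 108 ranked pairs; one reaction energy alone shifts by 2.0 kcal/mol in the median, more than the 1.1 kcal/mol of a difference but short of double; agreement between the two settings is counted; the accuracy of the continuum model is a separate matter.

In this pair the difference changes by 3.2 kcal/mol, outside the rule's 2.2 kcal/mol; the ranking that can be given in the gas phase, with the cyanomethyl member lower, is too close to call in the conductor-like model of acetonitrile.

How often such an estimate holds was counted on some computed cases of the class; for further cases it may hold less often.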